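`C[C:3]1(C)[CH:6]=[CH:4][C:9](c2ccc(Cl)cc2)=[CH:2][S:7]1`

Let us begin with what stands on the board. Two methyl groups sit on C3, the saturated ring carbon bonded to S7. On the other side of the sulfur comes C2, and next to it C9 carries the chlorophenyl group. The drawn ring has six members. We write the step out in full: `C[C:3]1(C)[CH:6]=[CH:4][C:9](c2ccc(Cl)cc2)=[CH:2][S:7]1>>C[C:3](C)=[CH:6]/[CH:4]=[C:9](/c1ccc(Cl)cc1)[CH:2]=[S:7]`.

As drawn, from left to right, this step is a six-electron ring opening of a 2H-thiopyran, in which the bond from sulfur to the saturated ring carbon breaks, to an open-chain thiocarbonyl compound with a cis middle double bond.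

Reading the drawing atom by atom, S7-C3 breaks. S7-C2 rises to a double bond, C3-C6 rises to a double bond and C4-C9 rises to a double bond. C6-C4 drops to a single bond, and C9-C2 drops to a single bond.

Before we look at any energy, let us walk through what a forecaster made of these structures. The forecaster reasoned that S7-C3 was a weak bond at a tertiary carbon, and it expected the barrier to reflect that weakness. The forecaster judged a thiocarbonyl a poor trade for a carbon-sulfur single bond plus a carbon-carbon double bond. It concluded that the ring should be the more stable partner and that the opening should cost energy. It expected the trisubstituted alkene at C3-C6 and the extended conjugation to limit that cost.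

Now for the climb itself, and first how we count it: unless something else is named, an energy here is an electronic energy at ωB97M-V/def2-TZVP on geometries from B3LYP-D3(BJ)/def2-SVP in the gas phase and a barrier is counted from the reactant at its lowest located minimum. The calculation gives the opening a 32.0 kcal/mol barrier above the reactant at its lowest located minimum, in electronic energy at ωB97M-V/def2-TZVP//B3LYP-D3(BJ)/def2-SVP in the gas phase. On the height of the climb, the blind forecast of 30.0 kcal/mol for the barrier in electronic energy above the reactant at its lowest located minimum at ωB97M-V/def2-TZVP//B3LYP-D3(BJ)/def2-SVP in the gas phase proved 2.0 kcal/mol too low, which counts as a hit.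

Where else can the count start? The path has its own end on the reactant side, and there we write down a 32.0 kcal/mol barrier above the minimum at the reactant end of the path, in electronic energy at ωB97M-V/def2-TZVP//B3LYP-D3(BJ)/def2-SVP in the gas phase.

Next we keep the geometries fixed and change the level. The barrier in electronic energy above the reactant at its lowest located minimum in the gas phase, always with the saddle point and the minima on both sides as optimised at B3LYP-D3(BJ)/def2-SVP, comes to 23.8 kcal/mol at B3LYP-D3(BJ)/def2-SVP, 29.6 kcal/mol at M06-2X/6-311+G(d,p), 30.0 kcal/mol at M06-2X/6-31G(d), 30.6 kcal/mol at ωB97X-D/def2-TZVP and 32.0 kcal/mol at ωB97M-V/def2-TZVP. Let us take the shifts one at a time, starting from the level that gave us the geometries. Set against B3LYP-D3(BJ)/def2-SVP, M06-2X/6-31G(d)//B3LYP-D3(BJ)/def2-SVP raises the barrier, counted from the reactant at its lowest located minimum, by 6.2 kcal/mol; both barriers are in electronic energy in the gas phase. Then, set against B3LYP-D3(BJ)/def2-SVP, M06-2X/6-311+G(d,p)//B3LYP-D3(BJ)/def2-SVP raises the barrier, counted from the reactant at its lowest located minimum, by 5.8 kcal/mol; both barriers are in electronic energy in the gas phase. And set against B3LYP-D3(BJ)/def2-SVP, ωB97X-D/def2-TZVP//B3LYP-D3(BJ)/def2-SVP raises the barrier, counted from the reactant at its lowest located minimum, by 6.8 kcal/mol; both barriers are in electronic energy in the gas phase.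

Where does the step lead? The opening has a reaction energy that comes to 19.5 kcal/mol between the reactant and the product, each at its lowest located minimum, in electronic energy at ωB97M-V/def2-TZVP//B3LYP-D3(BJ)/def2-SVP in the gas phase. The path has a reaction energy that comes to 25.5 kcal/mol between the minima at the two ends of the path, in electronic energy at ωB97M-V/def2-TZVP//B3LYP-D3(BJ)/def2-SVP in the gas phase. The geometry's own level gives a reaction energy that comes to 19.6 kcal/mol between the minima at the two ends of the path, in electronic energy at B3LYP-D3(BJ)/def2-SVP in the gas phase. The blind forecast of 8.0 kcal/mol for the reaction energy in electronic energy between the reactant and the product, each at its lowest located minimum at ωB97M-V/def2-TZVP//B3LYP-D3(BJ)/def2-SVP in the gas phase proved 11.5 kcal/mol too low.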